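Notes to self on the ring fold of the dihydroxypyrazole. The forecaster saw the two drawn structures, the list of bonds that change, the level and the medium. It saw no energy, no length and no bond order from the calculation.

The structures first. The reactant is `O[c:4]1[cH:8][n:7][nH][c:3]1O`, a five-membered ring with two adjacent nitrogens and a hydroxyl group on each of C3 and C4. The product is `O[C:4]1=[CH:8][N:7]2N[C@:3]21O`. The one new bond is C3-N7, which forms across the ring. That closure cuts the five-membered ring into a three-membered ring and a four-membered ring that share the new bond. In the product C3 has four single bonds, and the only double bond left in the drawing lies between C4 and C8. No proton moves and no group leaves. The reacting atoms C3 and N7 at the transition state make a ring of three atoms with the bridging nitrogen.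

Now the forecast. The forecaster reasoned that the reactant gives up all its ring delocalization in this step. It reasoned that the product keeps only one isolated enol double bond and takes on two fused small rings. The forecaster thought the two hydroxyl groups would help only slightly against that loss. So the step was expected to be very costly in energy, and the transition state was expected to look like the product. The forecaster held that the ring would have to be largely closed up before the new bond could take over. The C3-N7 distance at the saddle was therefore expected to lie well inside the ring diagonal, on the way to a single bond. For the barrier the forecaster assumed a height like that of folding benzene into its Dewar isomer.

Next, the calculation. On the shape of the path, the path has a single stage. The geometry at the saddle point shows C3-N7 measuring 1.86 Å at the transition state, and the finished bond appears as C3-N7 measuring 1.45 Å at the product end of the path. A convention before the electronic side: the bond orders are of Wiberg's kind, in the IAO basis and the charges are IAO charges, at B3LYP-D3(BJ)/def2-SVP. The calculation gives C3-N7 with a bond order of 0.44 at the transition state, and C3-N7 stands at 39% of its change in bond order. Around the old ring it gives C3-C4 with a bond order of 0.92, C4-C8 with a bond order of 1.65 and C8-N7 with a bond order of 1.15. The charges on the two atoms that join are worth writing down as well. The calculation puts C3 with a charge of 0.24 e at the reactant end of the path and N7 with a charge of -0.25 e. At the saddle it puts C3 with a charge of 0.44 e at the transition state and N7 with a charge of -0.38 e.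

Then the energies, with the convention up front: what follows is electronic energy at ωB97M-V/def2-TZVP on geometries from B3LYP-D3(BJ)/def2-SVP in the gas phase wherever nothing else is named, with each barrier counted from the minimum at the reactant end of the path. The calculation gives a reaction energy of 70.2 kcal/mol in electronic energy between the minima at the two ends of the path at ωB97M-V/def2-TZVP//B3LYP-D3(BJ)/def2-SVP in the gas phase. How high is the saddle, and how does it depend on the functional? The answer from the calculation is that on this one geometry the barrier in electronic energy above the minimum at the reactant end of the path in the gas phase comes to 97.0 kcal/mol at B3LYP-D3(BJ)/def2-SVP, 94.5 kcal/mol at M06-2X/def2-TZVP and 92.4 kcal/mol at ωB97M-V/def2-TZVP.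

Verdicts, item by item. On the length of the new bond: the blind forecast of 1.85 Å for C3-N7 at the transition state came out 0.01 Å too short, which counts as a hit. On the place of the saddle along the path: the blind forecast that the transition state would be late does not hold: the transition state is early. On the height: the blind forecast of 75.0 kcal/mol for the barrier in electronic energy above the minimum at the reactant end of the path at ωB97M-V/def2-TZVP//B3LYP-D3(BJ)/def2-SVP in the gas phase came out 17.4 kcal/mol too low.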